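Which groups sit on the reacting atoms, and which sit next to them? The step as drawn is `COC[C@@:9]1([N+:2](=[O:4])[O-:1])CCCCC[CH2:8]1>>COC[C:9]1=[CH:8]CCCCC1.[N:2](=[O:4])[OH:1]`.

The step drawn here, read from left to right, is a five-centre loss of nitrous acid from a nitroalkane.

What does C9 carry? It bears the nitro group through the bond C9-N2, a methoxymethyl group and two ring carbons, one of them C8. It bears no hydrogen. C8 is a ring methylene carbon: it carries H8 and one further hydrogen, and its neighbours are C9 and another ring methylene. The ring of the reactant has seven members, all of them carbon.

What does the nitro group bring to the step? N2 carries the formal positive charge and O1 the formal negative charge, while O4 is joined to N2 by a double bond.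

What stands on the product side? There are two neutral molecules. One is `COC[C:9]1=[CH:8]CCCCC1`, a cycloheptene with the methoxymethyl group on one carbon of its double bond. The other is `[O:4]=[N:2][OH:1]`, nitrous acid, in which O1 now bears the former H8.

Which bonds are new, and which are gone? H8 passes from C8 to O1: H8-C8 breaks and H8-O1 forms. C9-N2 breaks, and C8-C9 rises to a double bond.

The comparison is of electronic energies in the gas phase; the geometries come from B3LYP-D3(BJ)/def2-SVP and stay the same at both levels; each reaction energy is taken between the separate, relaxed molecules of the two sides. The reaction energy of this step is 25.0 kcal/mol at B3LYP-D3(BJ)/def2-SVP, 18.0 kcal/mol at B3LYP-D3(BJ)/def2-TZVP, a shift of -7.0 kcal/mol. In this class, with 66 steps counted, the shift has a median of -6.1 kcal/mol, eight of ten from -7.0 kcal/mol to -5.4 kcal/mol; among those counted, this step lies at the lower end of that span. As to a further step of the class, the class's rule gives its reaction energy at B3LYP-D3(BJ)/def2-TZVP as the one at B3LYP-D3(BJ)/def2-SVP less 6.1 kcal/mol, allowing 0.9 kcal/mol, that span's farthest reach from its median; the margin is on the shift between the two levels alone, not on how accurate either level is. For this step the rule yields 25.0 kcal/mol less 6.1 kcal/mol, that is 18.9 kcal/mol, where B3LYP-D3(BJ)/def2-TZVP gives 18.0 kcal/mol, a gap of 0.9 kcal/mol, inside the margin.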